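`C[SiH2:6][CH2:2]/[CH:1]=[CH:7]/c1ccc(F)cc1>>C[SiH2:6][C@H:7](c1ccc(F)cc1)[CH:1]=[CH2:2]`

`C[SiH2:6][CH2:2]/[CH:1]=[CH:7]/c1cccc([N+](=O)[O-])c1>>C[SiH2:6][C@H:7](c1cccc([N+](=O)[O-])c1)[CH:1]=[CH2:2]`

The two reactions drawn here belong to one class: read from left to right, each is a 1,3-silyl shift of an allylsilane.

The single change between the two structures: the aryl group on C7 is a 4-fluorophenyl ring in the 4-fluorophenyl member and a 3-nitrophenyl ring in the 3-nitrophenyl member. The rest of the drawing is identical. Note for later: the changed group sits directly on C7, a reacting atom. The substituents themselves are further off, out on the ring: the fluorine para to the ring carbon bonded to C7, the nitro group meta to it.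

Each reactant is an open chain. Si6 carries one methyl group and two hydrogens and is bonded to the methylene carbon C2; C2 is bonded to C1, and C1 is double-bonded to C7. Same bond changes in both members: Si6-C7 forms and Si6-C2 breaks. In the carbon chain, C1-C7 drops to a single bond and C2-C1 rises to a double bond.

Each product has silicon on C7, which also bears the aryl ring, one hydrogen and C1. C7 is a stereocentre, drawn with one configuration. C1 and C2 make a vinyl group with C2 as its methylene end.

Which barrier is the lower is said only for gaps over 1.0 kcal/mol; every barrier below is computed at B3LYP-D3(BJ)/def2-SVP in the gas phase; a barrier means, for both members, the height above the reactant at its lowest located minimum; the geometries come from B3LYP-D3(BJ)/def2-SVP for both kinds of energy, the harmonic frequencies from the same level; the free energies are for 298.15 K, each molecule taken as an ideal gas at 1 atm.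

In electronic energy the calculation gives 47.9 kcal/mol for the 4-fluorophenyl member and 46.5 kcal/mol for the 3-nitrophenyl member, a gap of 1.4 kcal/mol with the 3-nitrophenyl member as the lower.

The 4-fluorophenyl member's barrier stands at 48.2 kcal/mol and the 3-nitrophenyl member's at 46.9 kcal/mol in free energy: the 3-nitrophenyl member has the lower barrier, by 1.3 kcal/mol.

Between electronic energy and free energy the two barriers move by +0.3 kcal/mol (the 4-fluorophenyl member) and +0.4 kcal/mol (the 3-nitrophenyl member): the gap (the 3-nitrophenyl member's barrier less the 4-fluorophenyl member's) goes from -1.4 kcal/mol to -1.3 kcal/mol and so moves by 0.1 kcal/mol.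

Across 257 counted pairs of 198 reactions in this class, a single barrier moves by a median of 0.4 kcal/mol, the gap of a pair by a median of 0.3 kcal/mol, signs left aside; eight of ten gaps stay within 0.6 kcal/mol; 166 of the pairs have a gap that is called in electronic energy: in free energy the order is kept in 153 of these, turned round in none and too close to call in 13; this pair is among those counted.

For a further pair of this class, the gap in electronic energy stands for the gap in free energy, give or take 0.6 kcal/mol in eight cases of ten; a barrier by itself moves by 0.4 kcal/mol in the median, more than a gap (0.3 kcal/mol) but less than twice as far; the 0.6 kcal/mol comes from the spread of the gaps' moves and says nothing of the error of the harmonic treatment.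

Worked on this pair: a move of 0.1 kcal/mol, within the allowance of 0.6 kcal/mol; the order of the two holds, with the 3-nitrophenyl member the lower in electronic energy as in free energy.

How often such an estimate holds was counted on some computed cases of the class; for further cases it may hold less often.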